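`O[C@H]1C[N:3]2C[C@@H:7]12`

Notes to self on a hydrogen shift. Two bonds change in this reaction: N3-H7 forms and C7-H7 breaks. Which other reactions change the same two bonds, and how much can they tell me about this one before I look at its own numbers?

The case, read off the drawings. The reactant is `O[C@H]1CN2C[C@@H]12`, with labels `O[C@H]1C[N:3]2C[C@@H:7]12`. It is a bicycle: N3 and C7 are bonded to one another and sit at the fusion of a three-membered ring and a four-membered ring. The carbon next to C7 in the four-membered ring carries a hydroxyl group. C7 carries H7. In the product `O[C@H]1C[NH+:3]2C[C-:7]12` the former H7 is on N3, which is drawn with a positive formal charge, and C7 is drawn with a negative one. The ring skeleton is drawn the same on both sides. H7 moves between two atoms that are themselves bonded, so the reacting atoms N3, C7 and H7 form a ring of three atoms at the transition state.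

Now to the comparison set.

The class is defined by the bonds that form and break (N3-H7 forms, and C7-H7 breaks), by one reactant molecule and by the data set of Grambow, Pattanaik and Green, computed anew at B3LYP-D3(BJ)/def2-SVP; nothing else is shared by rule. The numbers of the class are counted over 52 of the reactions of this class from the data set of Grambow, Pattanaik and Green that we have computed anew, drawn by lot, each with a path of our own that joins its two ends.

Geometry comes next in these notes. How long are the two changing bonds at the saddle points of that set? For the breaking bond the count gives a median C7-H7 length of 1.39 Å at the transition states of the class, and for the forming bond the short end of the spread is a 10th-percentile N3-H7 length of 1.15 Å.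

What does that say for my molecule? For the forming bond, the class card's estimate of 1.18 Å for N3-H7 at the transition state, made without this reaction, came out 0.05 Å too short. For the breaking bond, the class card's estimate of 1.39 Å for C7-H7 at the transition state, made without this reaction, came out 0.03 Å too long. The optimised saddle point itself has lengths of 1.23 Å for N3-H7 and 1.36 Å for C7-H7 at the transition state. As for where it lies on the path, this is a central transition state.

Only now the energies, and the convention has to be fixed once: the level is ωB97M-V/def2-TZVP//B3LYP-D3(BJ)/def2-SVP in the gas phase and the energies are given in electronic energy, unless something else is named; a barrier is counted from the minimum at the reactant end of the path.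

How high does a hydrogen shift of this bond pattern sit? The anchor is a median barrier of the class of 69.9 kcal/mol in electronic energy above the minimum at the reactant end of the path. The spread around it runs from a 10th-percentile barrier of the class of 63.2 kcal/mol to a 90th-percentile barrier of the class of 83.9 kcal/mol. The reaction energies of the set have their own middle value, a median reaction energy of the class of 50.1 kcal/mol in electronic energy.

How good is a median as a predictor within the set itself? Testing it that way yields a mean absolute error of 6.9 kcal/mol for the card's own estimate of the barrier in electronic energy (the median of the other members), each member left out in turn.

And for the bicycle at hand? Here the class card's estimate of 70.0 kcal/mol for the barrier in electronic energy above the minimum at the reactant end of the path at ωB97M-V/def2-TZVP//B3LYP-D3(BJ)/def2-SVP in the gas phase, made without this reaction, came out 8.3 kcal/mol too high.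

Last, the numbers that belong to this reaction alone, to keep beside the estimate when I come back to these notes. The two minima are separated by a reaction energy of 45.1 kcal/mol in electronic energy between the minima at the two ends of the path at ωB97M-V/def2-TZVP//B3LYP-D3(BJ)/def2-SVP in the gas phase. The calculation for the shift of H7 finds a barrier of 61.7 kcal/mol in electronic energy above the minimum at the reactant end of the path at ωB97M-V/def2-TZVP//B3LYP-D3(BJ)/def2-SVP in the gas phase.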